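`O=[S:8]1(=O)[CH2:6][C:3](c2ccccn2)=[C:5](C(F)(F)F)[CH2:2]1`

C6-S8 and C2-S8 are the two bonds that have to break in `O=[S:8]1(=O)[CH2:6][C:3](c2ccccn2)=[C:5](C(F)(F)F)[CH2:2]1>>O=[S:8]=O.FC(F)(F)[C:5]([C:3](c1ccccn1)=[CH2:6])=[CH2:2]`, and the drawing shows nothing new joined between atoms that were apart. The ring has five members: S8, C6, C3, C5 and C2. C3 carries a pyridine ring, C5 the trifluoromethyl group, and these two carbons share the ring double bond. S8 leaves with both its oxygens as sulfur dioxide, and C6 and C2 stay behind as the methylene ends of the new chain. In the drawing C6-C3 rises to a double bond, C5-C2 rises to a double bond, and C3-C5 drops to a single bond. The step drawn here, read from left to right, is a cheletropic loss of sulfur dioxide from a 3-sulfolene to a diene.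

Before I plan around a step like this, I want three answers. How much energy does it take to reach the saddle point? How much does that figure differ from one level to the next? And where do the separated products stand against the starting ring? The calculation optimised the saddle point and the minima on both sides at B3LYP-D3(BJ)/def2-SVP, and every other level used below is a single point on those structures.

What follows is electronic energy at B3LYP-D3(BJ)/def2-SVP in the gas phase wherever nothing else is named, with each barrier counted from the reactant at its lowest located minimum. Getting sulfur dioxide out of the ring means crossing a barrier of 22.5 kcal/mol in electronic energy above the reactant at its lowest located minimum at B3LYP-D3(BJ)/def2-SVP in the gas phase. The first of the other levels differs from the geometry's own level in the basis set alone, and there the same saddle point carries a barrier of 28.1 kcal/mol in electronic energy above the reactant at its lowest located minimum at B3LYP-D3(BJ)/def2-TZVP//B3LYP-D3(BJ)/def2-SVP in the gas phase. A second functional on that basis set gives a barrier of 36.1 kcal/mol in electronic energy above the reactant at its lowest located minimum at ωB97M-V/def2-TZVP//B3LYP-D3(BJ)/def2-SVP in the gas phase. A third functional on that same basis set gives a barrier of 37.0 kcal/mol in electronic energy above the reactant at its lowest located minimum at ωB97X-D/def2-TZVP//B3LYP-D3(BJ)/def2-SVP in the gas phase.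

Now the other end of the step, with sulfur dioxide gone and the diene left on its own. The geometry's own level has a reaction energy in electronic energy between the separate, relaxed molecules of the two sides at B3LYP-D3(BJ)/def2-SVP in the gas phase that comes to 9.1 kcal/mol. The first single point has a reaction energy in electronic energy between the separate, relaxed molecules of the two sides at B3LYP-D3(BJ)/def2-TZVP//B3LYP-D3(BJ)/def2-SVP in the gas phase that comes to 14.2 kcal/mol. The second has a reaction energy in electronic energy between the separate, relaxed molecules of the two sides at ωB97M-V/def2-TZVP//B3LYP-D3(BJ)/def2-SVP in the gas phase that comes to 17.8 kcal/mol. The third has a reaction energy in electronic energy between the separate, relaxed molecules of the two sides at ωB97X-D/def2-TZVP//B3LYP-D3(BJ)/def2-SVP in the gas phase that comes to 18.3 kcal/mol.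

Now back to the barriers, each set against the geometry's own level, in the same order. Going from B3LYP-D3(BJ)/def2-SVP to B3LYP-D3(BJ)/def2-TZVP//B3LYP-D3(BJ)/def2-SVP, in electronic energy in the gas phase, raises the barrier, counted from the reactant at its lowest located minimum, by 5.6 kcal/mol. Next, going from B3LYP-D3(BJ)/def2-SVP to ωB97M-V/def2-TZVP//B3LYP-D3(BJ)/def2-SVP, in electronic energy in the gas phase, raises the barrier, counted from the reactant at its lowest located minimum, by 13.6 kcal/mol. Finally, going from B3LYP-D3(BJ)/def2-SVP to ωB97X-D/def2-TZVP//B3LYP-D3(BJ)/def2-SVP, in electronic energy in the gas phase, raises the barrier, counted from the reactant at its lowest located minimum, by 14.5 kcal/mol.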